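In `COc1ccc([C:8]([CH:2]=[CH2:9])=[CH2:3])cc1.N#C[C:6]#[C:5]C#N>>COc1ccc([C:8]2=[CH:2][CH2:9][C:6](C#N)=[C:5](C#N)[CH2:3]2)cc1`, C8 carries the phenyl ring with its methoxy group and is bonded to the methylene end C3, while C9, the other methylene end, is bonded to C2, which bears only a hydrogen. On the alkyne, C5 and C6 each carry a cyano group, so the two alkyne ends bear the same substituent, whereas the two diene ends stand in different surroundings. Two bonds form, C9-C6 and C3-C5. C2-C8 rises to a double bond, C9-C2 drops to a single bond, and C8-C3 drops to a single bond. C6-C5, drawn triple on the left, is drawn double on the right. The product holds a six-membered ring made up of C8, C2, C9, C6, C5 and C3.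

The step drawn here, read from left to right, is a Diels-Alder reaction with an alkyne as the dienophile.

The saddle point of this step and the minima on both sides were optimised at B3LYP-D3(BJ)/def2-SVP, and at that saddle point the reacting atoms form a ring of six atoms. Every other level discussed here is a single point on those structures. How high is the barrier for this one saddle point, and how far does the number differ from level to level? How far does the reaction energy differ? In this discussion, energies are given in electronic energy at B3LYP-D3(BJ)/def2-SVP in the gas phase and a barrier is counted from the separated molecules, unless something else is named.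

Take the basis set on its own: going from B3LYP-D3(BJ)/def2-SVP to B3LYP-D3(BJ)/def2-TZVP//B3LYP-D3(BJ)/def2-SVP, in electronic energy in the gas phase, raises the barrier, counted from the separated molecules, by 1.5 kcal/mol. A second functional enters next, and going from B3LYP-D3(BJ)/def2-SVP to M06-2X/6-311+G(d,p)//B3LYP-D3(BJ)/def2-SVP, in electronic energy in the gas phase, raises the barrier, counted from the separated molecules, by 4.6 kcal/mol. With another basis set for that functional, going from B3LYP-D3(BJ)/def2-SVP to M06-2X/def2-TZVP//B3LYP-D3(BJ)/def2-SVP, in electronic energy in the gas phase, raises the barrier, counted from the separated molecules, by 5.5 kcal/mol. A third functional closes the series, and going from B3LYP-D3(BJ)/def2-SVP to ωB97X-D/def2-SVP//B3LYP-D3(BJ)/def2-SVP, in electronic energy in the gas phase, raises the barrier, counted from the separated molecules, by 4.6 kcal/mol.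

Turning to the barriers themselves, one set of structures, the saddle point and the minima on both sides as optimised at B3LYP-D3(BJ)/def2-SVP, gives a barrier in electronic energy above the separated molecules in the gas phase of 8.0 kcal/mol at B3LYP-D3(BJ)/def2-SVP, 9.5 kcal/mol at B3LYP-D3(BJ)/def2-TZVP, 12.6 kcal/mol at M06-2X/6-311+G(d,p), 13.5 kcal/mol at M06-2X/def2-TZVP and 12.6 kcal/mol at ωB97X-D/def2-SVP.

Now the reaction energies, taken in the same order of levels. For the step as a whole, the calculation arrives at a -69.8 kcal/mol reaction energy between the separate, relaxed molecules of the two sides, in electronic energy at B3LYP-D3(BJ)/def2-SVP in the gas phase. The first single point yields a -64.2 kcal/mol reaction energy between the separate, relaxed molecules of the two sides, in electronic energy at B3LYP-D3(BJ)/def2-TZVP//B3LYP-D3(BJ)/def2-SVP in the gas phase. Next in the series stands a -70.2 kcal/mol reaction energy between the separate, relaxed molecules of the two sides, in electronic energy at M06-2X/6-311+G(d,p)//B3LYP-D3(BJ)/def2-SVP in the gas phase. Then comes a -69.5 kcal/mol reaction energy between the separate, relaxed molecules of the two sides, in electronic energy at M06-2X/def2-TZVP//B3LYP-D3(BJ)/def2-SVP in the gas phase. The series ends with a -78.0 kcal/mol reaction energy between the separate, relaxed molecules of the two sides, in electronic energy at ωB97X-D/def2-SVP//B3LYP-D3(BJ)/def2-SVP in the gas phase.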